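Start with what sits around the reacting atoms in `CC(C)[C-:10]([N+:6](C)=[CH2:2])[CH:4]=[C:9](C)[CH3:5]>>CC(C)/[C:10]([N:6](C)[CH3:2])=[CH:4]/[C:9](C)=[CH2:5]`: C10 bears an isopropyl group, N6 bears a methyl group, and C9 bears a methyl group beside C5, the methyl carbon that holds H5. As drawn, from left to right, this step is a [1,6] shift of hydrogen from a methyl group, cis to the dipole on the far carbon of the vinyl group, to the methylene end of a vinyl azomethine ylide, giving an N-methyl-1-aminodiene.

Left side: one molecule with two formal charges, plus on N6 and minus on C10. Its two double bonds are N6-C2 and C4-C9. Right side: one molecule again, with no formal charge anywhere, and its two double bonds are C4-C10 and C5-C9.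

Counting along the chain from C5 through C9, C4, C10 and N6 to C2 gives six atoms, with C5 and C2 as its ends. H5-C5 breaks and H5-C2 forms. C5 holds three hydrogens on the left and two on the right, where it is a methylene end. C2 holds two hydrogens on the left and three on the right, where it is a second methyl group on N6.

The drawing also moves the double bonds. N6-C2 drops to a single bond. C9-C4 drops to a single bond. C4-C10 rises to a double bond. C5-C9 rises to a double bond.

A reaction energy here is the product side's energy less the reactant side's, taken between the reactant and the product, each at its lowest located minimum; in this class one molecule becomes another; the level is B3LYP-D3(BJ)/def2-SVP in the gas phase, for geometries and harmonic frequencies too. For this step the calculation gives a reaction energy of -21.0 kcal/mol in electronic energy and of -20.7 kcal/mol with zero-point energy: its correction is +0.3 kcal/mol. With the count of molecules unchanged no vibration is won from free motion or lost to it; each vibration holds zero-point energy even at absolute zero, and the correction comes from how stiff the vibrations are on either side. For the 17,607 computed steps of whatever class in which one molecule becomes another, the largest with 26 non-hydrogen atoms, the corrections have 0.0 kcal/mol as their median, and four in five of them lie from -0.9 kcal/mol to +1.9 kcal/mol; so the rule by the count of molecules reads, for a step of no known class: its electronic reaction energy unchanged, with 1.9 kcal/mol as the margin. Among 127 counted steps of this class the median correction is +1.0 kcal/mol; +0.6 kcal/mol to +1.6 kcal/mol holds four in five; this step lies under that range. The class's own rule puts the reaction energy with zero-point energy of a further step of the class at its electronic reaction energy plus 1.0 kcal/mol, margin 0.6 kcal/mol, that range's farthest reach from its median, which covers at least four in five of the counted steps; both margins are on the correction between the two kinds of energy, neither on the level's own error; the class's margin, 0.6 kcal/mol, is more than half of its median correction's 1.0 kcal/mol: the class's rule tells the sign of the correction rather than its size. Here the rule by the count of molecules leaves -21.0 kcal/mol as it stands, and the calculation gives -20.7 kcal/mol: a gap of 0.3 kcal/mol, inside that rule's margin of 1.9 kcal/mol. The class's rule on this step: -21.0 kcal/mol plus 1.0 kcal/mol gives -20.0 kcal/mol, which lies 0.7 kcal/mol from the computed -20.7 kcal/mol, outside the class's margin of 0.6 kcal/mol; here the rule by the count of molecules comes nearer.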